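`C/[N+:6]([CH2-:5])=[CH:8]/C#N.COC[CH:9]=[CH2:2]`

I start with what is drawn. `[CH2-:5]/[N+:6](C)=[CH:8]\C#N` is the same in both members. Its C8 carries a cyano group, its N6 carries a methyl group, and its C5 is a methylene end. The alkene has a methylene end too, C2, and a substituted carbon, C9. On C9 one member has a methoxymethyl group, as in `[CH2:2]=[CH:9]COC`, and the other a methyl group, as in `[CH2:2]=[CH:9]C`. The new bonds are C8-C9 and C5-C2. The drawn product `COC[C@H:9]1[CH2:2][CH2:5][N:6](C)[C@H:8]1C#N` has a five-membered ring. I commit to this much: the change sits directly on C9, an atom that gains a bond. The oxygen of the methoxymethyl group stands one carbon away from C9. Both members run through an exo transition state.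

The forecaster reasoned that the methyl group would be a mild donor working against the addition. It reasoned that the methoxymethyl group would withdraw electron density through its oxygen and lower the accepting orbital of the alkene. The forecaster thought the ether oxygen could also give a small electrostatic stabilization at the transition state. The forecaster expected the methoxymethyl member to have the lower barrier. It guessed a size for the gap as well.

The level is ωB97M-V/def2-TZVP//B3LYP-D3(BJ)/def2-SVP in the gas phase and the energies are given in electronic energy, unless something else is named; a barrier is counted from the separated molecules. On the direction of the effect: the blind forecast that the methoxymethyl member would have the lower barrier holds: the barrier in electronic energy above the separated molecules at ωB97M-V/def2-TZVP//B3LYP-D3(BJ)/def2-SVP in the gas phase for the methoxymethyl member, 0.2 kcal/mol, is lower than that for the methyl member, 3.4 kcal/mol. The blind forecast of 1.2 kcal/mol for the gap by which the methoxymethyl member would lie below the other, both barriers taken in electronic energy above the separated molecules at ωB97M-V/def2-TZVP//B3LYP-D3(BJ)/def2-SVP in the gas phase, came out 2.0 kcal/mol too small, which counts as a hit. I fix the result between the two members: the barrier in electronic energy above the separated molecules at ωB97M-V/def2-TZVP//B3LYP-D3(BJ)/def2-SVP in the gas phase of the methoxymethyl member lies 3.2 kcal/mol below that of the methyl member.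

Now I look at each transition state. Charges are IAO charges and bond orders are Wiberg bond orders in the IAO basis, at B3LYP-D3(BJ)/def2-SVP. I begin at the carbon that bears the change, with C8-C9. C8-C9 at the transition state of the methyl member, 2.62 Å, is longer than that bond at the transition state of the methoxymethyl member, 2.53 Å. Then C5-C2, at the other end of the alkene. C5-C2 at the transition state of the methyl member, 2.26 Å, is shorter than that bond at the transition state of the methoxymethyl member, 2.33 Å. Each member also has its own pair of distances. Within the methyl member, C8-C9 at the transition state of the methyl member, 2.62 Å, is longer than C5-C2, 2.26 Å. Within the methoxymethyl member, C5-C2 at the transition state of the methoxymethyl member, 2.33 Å, is shorter than C8-C9, 2.53 Å. The transition state is early in both members.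

Now C8, the carbon with the cyano group. Here I read C8 with a charge of -0.22 e at the transition state of the methyl member beside C8 with a charge of -0.20 e at the transition state of the methoxymethyl member. For the other reacting carbons, the two members are about the same in the charge on C5, the charge on C9 and the charge on C2, all at the transition state.

Where does each step end? The reaction energy in electronic energy between the separate, relaxed molecules of the two sides at ωB97M-V/def2-TZVP//B3LYP-D3(BJ)/def2-SVP in the gas phase for the methyl member, -62.6 kcal/mol, is higher than that for the methoxymethyl member, -66.9 kcal/mol. I also set a second pair of barriers side by side: the barrier in electronic energy above the separated molecules at B3LYP-D3(BJ)/def2-SVP in the gas phase for the methoxymethyl member, -3.2 kcal/mol, is lower than that for the methyl member, -0.1 kcal/mol.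

Does the barrier go along with the C5-C2 distance at the transition state?

In this pair the lower barrier in electronic energy above the separated molecules at ωB97M-V/def2-TZVP//B3LYP-D3(BJ)/def2-SVP in the gas phase goes with the longer C5-C2 distance at the transition state.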